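`CC(C)(C)O[C@H:6]1[CH:8]=[CH:9][CH2:2]1>>CC(C)(C)O/[CH:6]=[CH:8]/[CH:9]=[CH2:2]`

`c1ccc([C@H:6]2[CH:8]=[CH:9][CH2:2]2)nc1>>c1ccc(/[CH:6]=[CH:8]/[CH:9]=[CH2:2])nc1`

The two reactions drawn here belong to one class: read from left to right, each is an electrocyclic ring opening of a cyclobutene.

Swap one group and you have the other substrate: the tert-butoxy member carries a tert-butoxy group on C6, tied through its oxygen, and the 2-pyridyl member carries a 2-pyridyl ring on that same carbon, tied through the ring carbon next to the ring nitrogen. Everything else in the two drawings is identical. Each molecule is a cyclobutene, a four-membered carbon ring. Going round it, one meets C6, C8, C9 and C2. C8 and C9 share the ring double bond, C2 is a plain methylene, and C6 holds one hydrogen and the group. In both reactions C6-C2 breaks and the ring opens. C6-C8 rises to a double bond. C9-C2 rises to a double bond. C8-C9 drops to a single bond. The group sits directly on C6, one end of the breaking bond. The products are open-chain dienes, with double bonds at C6-C8 and C9-C2, a bare methylene end at C2 and the group at C6. The tert-butoxy member ends as a dienyl ether, the 2-pyridyl member as a pyridine with a dienyl chain on the carbon next to nitrogen.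

The zero of both barriers is the reactant at its lowest located minimum; one set of geometries, from B3LYP-D3(BJ)/def2-SVP, serves both levels; at 1.0 kcal/mol or less a gap counts as too close to call; the barriers are told in electronic energy, in the gas phase.

The tert-butoxy member comes to a barrier of 23.4 kcal/mol at B3LYP-D3(BJ)/def2-SVP, the 2-pyridyl member to one of 28.3 kcal/mol: the two lie 4.9 kcal/mol apart, and the tert-butoxy member has the lower barrier.

At ωB97M-V/def2-TZVP one finds a barrier of 26.5 kcal/mol for the tert-butoxy member and of 32.2 kcal/mol for the 2-pyridyl member; the tert-butoxy member's is the lower by 5.7 kcal/mol.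

Set against B3LYP-D3(BJ)/def2-SVP, ωB97M-V/def2-TZVP moves the tert-butoxy member's barrier by +3.1 kcal/mol and the 2-pyridyl member's by +3.9 kcal/mol; the gap between the two, counted as the 2-pyridyl member's barrier less the tert-butoxy member's, changes from +4.9 kcal/mol to +5.7 kcal/mol, by 0.8 kcal/mol.

Taking the counted pairs of the class together, 177 pairs of 120 reactions, barriers move by 2.3 kcal/mol in the median, gaps by 0.3 kcal/mol, each taken without its sign; in eight of ten pairs the gap moves by 1.1 kcal/mol at most; of the 110 pairs whose gap is called at B3LYP-D3(BJ)/def2-SVP, the order is kept at ωB97M-V/def2-TZVP by 99, turned round by none and too close to call for 11; this pair is one of those counted.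

When a further pair of the class is taken up, the estimate of the gap at ωB97M-V/def2-TZVP is the gap at B3LYP-D3(BJ)/def2-SVP, to within 1.1 kcal/mol in eight cases of ten; a barrier by itself moves by 2.3 kcal/mol in the median, at least twice as far as a gap (0.3 kcal/mol); none of these numbers says how accurate either level is.

Worked on this pair: a move of 0.8 kcal/mol, within the 1.1 kcal/mol that eight of ten keep; the order of the two holds, with the tert-butoxy member the lower at B3LYP-D3(BJ)/def2-SVP as at ωB97M-V/def2-TZVP.

How often such an estimate holds was counted on some computed cases of the class; for further cases it may hold less often.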